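On seeing the reaction `C[C:7]1(C)[N:4]=[N:1][C:3](SC(F)(F)F)(SC(F)(F)F)[O:6]1>>C[C-:7](C)[O+:6]=[C:3](SC(F)(F)F)SC(F)(F)F.[N:4]#[N:1]`, the forecaster thought that the ring would expel dinitrogen by letting go at both carbons. As drawn, from left to right, this step is a loss of dinitrogen from a 2,5-dihydro-1,3,4-oxadiazole to a short-lived carbonyl ylide.

The ring as drawn has five members. Its two nitrogens sit side by side, joined by a double bond, and its oxygen lies between the two ring carbons. C3 bears O6 and two trifluoromethylthio groups, and C7 bears O6 and two methyl groups. N1 is bonded to C3 and N4 is bonded to C7. The bonds that break are C3-N1 and N4-C7. In the product the drawing puts a double bond between O6 and C3, a formal positive charge on O6 and a formal negative charge on C7. The two nitrogens leave as dinitrogen, drawn with a triple bond.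

The forecaster reasoned that both bonds would break in a single step, with no intermediate between them. It thought that nothing in the ring would support a true diradical. The two ring carbons were expected to behave differently. The forecaster reasoned that positive character developing at C3 would spread over the ring oxygen and both sulfur atoms, a premise that is probably mistaken, since trifluoromethylthio groups are poor donors and favour negative charge at C3. On that premise, positive character was expected to be what the ylide demands at this carbon, with the oxygen donating into C3. On the same premise, the forecaster judged that C7 with its two methyl groups would have to become the electron-rich end (it is probably the electron-poor one, despite its drawn charge), and that this should come more easily once the other bond was loosening. C3-N1 was therefore expected to stand stretched well beyond normal bonding at the transition state, while N4-C7 should be only moderately elongated. The forecaster argued that the drive toward dinitrogen and the help of sulfur and oxygen at the supposed cationic end would lower the barrier relative to an unsubstituted case. It reasoned that the ylide would be a reactive, high-energy product, and that the step should therefore not be strongly downhill. The forecaster concluded that the transition state should be central overall, since one bond would be well on its way and the other only starting.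

Turning to the energies, barriers are counted from the minimum at the reactant end of the path; unless something else is named they are given in electronic energy, in the gas phase, at ωB97M-V/def2-TZVP//B3LYP-D3(BJ)/def2-SVP. The path runs in one stage. For the overall change the calculation gives a reaction energy in electronic energy between the minima at the two ends of the path at ωB97M-V/def2-TZVP//B3LYP-D3(BJ)/def2-SVP in the gas phase that comes to 10.0 kcal/mol.

Two continuum descriptions of the surrounding medium can be tried on the climb. Going from the gas phase to the SMD (solvation model based on density) continuum model of acetonitrile at B3LYP-D3(BJ)/def2-SVP, in electronic energy, moves the barrier, counted from the reactant at its lowest located minimum, by 0.6 kcal/mol, which counts as about the same. Going from the gas phase to the SMD (solvation model based on density) continuum model of toluene at B3LYP-D3(BJ)/def2-SVP, in electronic energy, moves the barrier, counted from the reactant at its lowest located minimum, by 0.3 kcal/mol, which counts as about the same.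

The height of the climb itself can then be read across several methods: with the saddle point and the minima on both sides kept as optimised at B3LYP-D3(BJ)/def2-SVP, the barrier in electronic energy above the minimum at the reactant end of the path in the gas phase comes to 20.7 kcal/mol at B3LYP-D3(BJ)/def2-SVP, 22.1 kcal/mol at B3LYP/6-31G(d), 27.3 kcal/mol at ωB97X-D/6-311+G(d,p), 28.5 kcal/mol at ωB97X-D/def2-SVP and 27.1 kcal/mol at ωB97M-V/def2-TZVP. The blind forecast of 28.0 kcal/mol for the barrier in electronic energy above the minimum at the reactant end of the path at ωB97M-V/def2-TZVP//B3LYP-D3(BJ)/def2-SVP in the gas phase was 0.9 kcal/mol too high, which counts as a hit.

The geometry of the saddle point comes next, one breaking bond at a time. The optimised structures have C3-N1 measuring 1.50 Å at the reactant end of the path and C3-N1 measuring 2.15 Å at the transition state. The forecast of 2.25 Å for C3-N1 was 0.10 Å too long, which counts as a hit. The other breaking bond appears in the same structures as N4-C7 measuring 1.48 Å at the reactant end of the path and N4-C7 measuring 1.90 Å at the transition state. The forecast of 1.70 Å for N4-C7 was 0.20 Å too short.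

Lengths alone leave open how the electrons are shared at this point, and one further convention applies from here on: by bond order is meant the Wiberg bond order in the IAO basis, by charge the IAO charge, at B3LYP-D3(BJ)/def2-SVP. The saddle point carries C3-N1 with a bond order of 0.38 at the transition state and N4-C7 with a bond order of 0.46. The same structure has N1-N4 with a bond order of 2.50 and C7-O6 with a bond order of 1.12. Measured against the two ends of the path, C3-N1 has made 60% of its change in bond order, and N4-C7 has made 53% of its change in bond order. N4-C7, which was expected to be only starting to break, is thus further along than forecast. On average the two breaking bonds stand at 56% of their change in bond order, and the calculation assigns a synchronicity of 0.93 at the transition state. The blind forecast that the transition state would be central holds: the transition state is central.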